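Look at what sits on the reacting atoms in `Fc1cc(F)cc(/[CH:3]=[S+:6]/[O-:7])c1.FC(F)(F)[C:8]#[CH:2]>>Fc1cc(F)cc([C@@H:3]2[S:6][O:7][C:8](C(F)(F)F)=[CH:2]2)c1`. C3 carries a difluorophenyl ring and one hydrogen, and it is doubly bonded to S6. S6 bears O7, with the formal plus charge on S6 and the formal minus charge on O7. On the other partner, C8 bears the trifluoromethyl group, and C2 is the open end of the alkyne with its hydrogen.

What must change? Two bonds form, C3-C2 and O7-C8, so a ring of five atoms closes through C3, S6, O7, C8 and C2. C3-S6 drops to a single bond, and C2-C8 is left as a double bond in the ring.

The step drawn here, read from left to right, is a 1,3-dipolar cycloaddition of a sulfine (a thiocarbonyl oxide) to an alkyne.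

What barrier should you expect from the drawing alone? The forecaster reasoned that the trifluoromethyl group polarizes the alkyne and lowers its empty orbital. It thought the difluorophenyl ring would make the dipole a little less reactive. The forecaster expected the alkyne to pay for distortion, and it expected the sulfine to pay for bending and for lost delocalization. And the energy of the whole step? The forecaster judged the step strongly exothermic, and it expected the weak sulfur-oxygen single bond and the new ring to temper that.

To talk about numbers at all, you need a convention: energies are given in electronic energy at ωB97M-V/def2-TZVP//B3LYP-D3(BJ)/def2-SVP in the gas phase, unless something else is named, and a barrier is counted from the separated molecules.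

How high is the climb? The calculation gives a barrier of 17.4 kcal/mol in electronic energy above the separated molecules at ωB97M-V/def2-TZVP//B3LYP-D3(BJ)/def2-SVP in the gas phase. The blind forecast of 19.0 kcal/mol for the barrier in electronic energy above the separated molecules at ωB97M-V/def2-TZVP//B3LYP-D3(BJ)/def2-SVP in the gas phase came out 1.6 kcal/mol too high, which counts as a hit.

Now, from where do you count? You can also start from the complex of the two partners, and then you meet a barrier of 19.9 kcal/mol in electronic energy above the complex of the two partners at ωB97M-V/def2-TZVP//B3LYP-D3(BJ)/def2-SVP in the gas phase. How far apart do the two zeros lie? Counted from the complex of the two partners the barrier in electronic energy at B3LYP-D3(BJ)/def2-SVP in the gas phase is 4.5 kcal/mol higher than counted from the separated molecules. Keep basis-set superposition in mind: with a double-zeta basis, partners that sit close use each other's basis functions, so the complex and the saddle point both come out a few kcal/mol too low relative to the separated molecules.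

Now hold the structures still and change the method. What happens to the number? Keeping the structures of the saddle point and of the minima on both sides as B3LYP-D3(BJ)/def2-SVP gave them, the barrier in electronic energy above the separated molecules in the gas phase is 8.5 kcal/mol at B3LYP-D3(BJ)/def2-SVP, 15.2 kcal/mol at B3LYP/6-31G(d), 14.5 kcal/mol at PBE0-D3(BJ)/def2-TZVP, 15.1 kcal/mol at ωB97X-D/6-311+G(d,p) and 17.4 kcal/mol at ωB97M-V/def2-TZVP. Take each shift on its own. To begin with, set against B3LYP-D3(BJ)/def2-SVP, B3LYP/6-31G(d)//B3LYP-D3(BJ)/def2-SVP raises the barrier, counted from the separated molecules, by 6.7 kcal/mol, both in electronic energy in the gas phase. Next, set against B3LYP-D3(BJ)/def2-SVP, PBE0-D3(BJ)/def2-TZVP//B3LYP-D3(BJ)/def2-SVP raises the barrier, counted from the separated molecules, by 6.0 kcal/mol, both in electronic energy in the gas phase. And for the last of them, set against B3LYP-D3(BJ)/def2-SVP, ωB97X-D/6-311+G(d,p)//B3LYP-D3(BJ)/def2-SVP raises the barrier, counted from the separated molecules, by 6.6 kcal/mol, both in electronic energy in the gas phase.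

Where does the step lead? The path ends with a reaction energy in electronic energy between the minima at the two ends of the path at ωB97M-V/def2-TZVP//B3LYP-D3(BJ)/def2-SVP in the gas phase that comes to -54.0 kcal/mol. You also read a reaction energy in electronic energy between the minima at the two ends of the path at B3LYP-D3(BJ)/def2-SVP in the gas phase that comes to -61.6 kcal/mol. The calculation adds a reaction energy in electronic energy between the separate, relaxed molecules of the two sides at ωB97M-V/def2-TZVP//B3LYP-D3(BJ)/def2-SVP in the gas phase that comes to -56.5 kcal/mol. The blind forecast of -36.0 kcal/mol for the reaction energy in electronic energy between the separate, relaxed molecules of the two sides at ωB97M-V/def2-TZVP//B3LYP-D3(BJ)/def2-SVP in the gas phase came out 20.5 kcal/mol too high.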